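In `C[C:3](C)=[O+:7][O-:1].Fc1ccc(C[NH2:6])cc1>>C[C:3](C)([O:7][OH:1])[NH:6]Cc1ccc(F)cc1`, two bonds have to be made, C3-N6 and O1-H6, and one has to be broken, N6-H6. As drawn, from left to right, this step is an addition of an N-H bond across a carbonyl oxide. On the left stands `C[C:3](C)=[O+:7][O-:1]`, a three-atom chain of C3, O7 and O1. C3 carries two methyl groups and a double bond to O7; O7 bears a formal positive charge and is singly bonded to O1, which bears a formal negative charge. The second reactant, `[NH2:6]Cc1ccc(F)cc1`, is a primary amine: N6 carries two hydrogens, H6 among them, and a methylene group, and that methylene group stands on a benzene ring with a fluorine atom para to it. On the right stands one molecule, `C[C:3](C)([NH:6]Cc1ccc(F)cc1)[O:7][OH:1]`, in which the two reactants are joined. The new C3-N6 bond links the amine nitrogen to the carbon of the carbonyl oxide. H6 passes from N6 to O1, where the new O1-H6 bond ends the chain in a hydroperoxide group. C3-O7 drops to a single bond, and neither oxygen bears a formal charge on this side. C3 now carries four single bonds: two to methyl groups, one to N6 and one to O7. N6 ends as the nitrogen of a secondary amine, with one hydrogen, C3 and the methylene group on it. Electronic energies in the gas phase are used throughout; each reaction energy is taken between the separate, relaxed molecules of the two sides; both levels are run on one set of geometries, from B3LYP-D3(BJ)/def2-SVP. The reaction energy of this step is -36.3 kcal/mol at B3LYP/def2-SVP, -43.5 kcal/mol at B3LYP-D3(BJ)/def2-SVP; the shift is -7.2 kcal/mol. For this class (41 counted steps), the same change of level shifts the reaction energy by -6.8 kcal/mol in the median, by -8.6 kcal/mol to -5.0 kcal/mol in eight of ten; this step is not among those counted; it lies inside that span. As to a further step of the class, the reaction energy at B3LYP-D3(BJ)/def2-SVP is estimated as the one at B3LYP/def2-SVP less 6.8 kcal/mol, give or take 1.8 kcal/mol (how far that span reaches from its median); it is the shift's spread that the margin measures: how near either level comes to the true value is another matter. On this step: -36.3 kcal/mol less 6.8 kcal/mol gives -43.1 kcal/mol, where B3LYP-D3(BJ)/def2-SVP gives -43.5 kcal/mol; the two values lie 0.4 kcal/mol apart, inside the margin; if the 6.8 kcal/mol is left out, the gap comes to 7.2 kcal/mol.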